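How far apart do two kinds of calculation put the barrier of this step, and what should I allow for on a next step of the same kind?

Let us start with the groups on the reacting atoms in the drawing, `[NH:8]=[CH2:5].C[C:9](=O)[O:4]O>>C[C:9](=O)[NH:8][CH2:5][O:4]O`: C5 carries two hydrogens and a double bond to N8, N8 carries one hydrogen, C9 carries a methyl group and a carbonyl oxygen, and O4 links C9 to a hydroxyl group. In this step, as in every member of its class, a carbon-nitrogen bond forms, a carbon-oxygen bond forms, a carbon-oxygen bond breaks and a carbon-nitrogen double bond becomes a single bond; the members are steps that start from two molecules, all from a public data set and recomputed here. For the class it counts which bonds change and which of them share an atom, nothing else in the molecules; no member has more than 10 non-hydrogen atoms.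

The molecule that holds C5 and N8 is methanimine, and the one that holds C9 and O4 is peracetic acid. Two bonds form, N8-C9 and C5-O4, and one breaks, C9-O4. C5-N8 drops to a single bond. Put in terms of partners, C9 exchanges O4 for N8, and O4 keeps its hydroxyl group as it takes up its bond to C5. At the saddle point N8, C9, O4 and C5 form a ring of four atoms. The two molecules end as one: an amide with a hydroperoxymethyl group on its nitrogen. N8 now bears the acetyl group, C5 and its hydrogen, and C5 bears N8, the peroxy oxygen O4 and its two hydrogens.

Counted from the separated molecules: electronic energies, gas phase, geometries from B3LYP-D3(BJ)/def2-SVP throughout. This step's barrier is 31.9 kcal/mol at B3LYP-D3(BJ)/def2-SVP and 39.4 kcal/mol at ωB97M-V/def2-TZVP: it moves by +7.5 kcal/mol. That move has a median of +4.3 kcal/mol in its class (70 steps computed alike) and runs from +2.3 kcal/mol to +7.9 kcal/mol in eight of ten: this step lies inside that span. For a next step of this class computed alike, add the class's median to its barrier at B3LYP-D3(BJ)/def2-SVP and allow 3.6 kcal/mol either way for the barrier at ωB97M-V/def2-TZVP: it held in eight of ten or more of these steps. If nothing is added, this step's barrier at B3LYP-D3(BJ)/def2-SVP is 7.5 kcal/mol off the one at ωB97M-V/def2-TZVP; the class's median added gives a sum of 36.2 kcal/mol, 3.2 kcal/mol away: within the allowance. The 70 steps counted include this step.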